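How high is the barrier of the step `COC(=O)[N-:6][N+:8](C)=[CH2:7].CN(C)[CH:4]=[CH2:1]>>COC(=O)[N:6]1[N:8](C)[CH2:7][C@@H:4](N(C)C)[CH2:1]1` in two kinds of calculation, and what do I allow for on a next step of its class?

Start with the bonds: C7-C4 and N6-C1 have to be made, and nothing has to be broken outright, though C7-N8 and C4-C1 each drop to a single bond. The step drawn here, read from left to right, is a 1,3-dipolar cycloaddition of an azomethine imine to an alkene. The dipole is `[CH2:7]=[N+:8](C)[N-:6]C(=O)OC`. Its middle atom, N8, carries a formal positive charge, a methyl group and a double bond to C7, a methylene end. N6, at the other end, carries the formal negative charge and a methyl ester group, attached through its carbonyl carbon. The alkene is `[CH2:1]=[CH:4]N(C)C`. C4 is its substituted carbon and bears a dimethylamino group and one hydrogen; C1 is its methylene end. What is new in `COC(=O)[N:6]1[CH2:1][C@H:4](N(C)C)[CH2:7][N:8]1C` is a five-membered ring of N6, N8, C7, C4 and C1, with no formal charge on either nitrogen; C4, a stereocentre as drawn, holds the dimethylamino group.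

Electronic energies in the gas phase, barriers from the separated molecules; both levels on geometries from B3LYP-D3(BJ)/def2-SVP. The path computed for this step runs through the endo saddle point. The barrier of this step: 8.4 kcal/mol at B3LYP-D3(BJ)/def2-SVP; 15.2 kcal/mol at ωB97M-V/def2-TZVP; the move, +6.8 kcal/mol. Among the 97 steps of its class computed alike the median move is +5.7 kcal/mol; between +5.0 kcal/mol and +7.1 kcal/mol lie eight of ten: this step lies inside that span. A next step of this class computed alike: its barrier at B3LYP-D3(BJ)/def2-SVP plus the class's median, give or take 1.4 kcal/mol, is what to expect at ωB97M-V/def2-TZVP: it held in eight of ten or more of these steps. If nothing is added, this step's barrier at B3LYP-D3(BJ)/def2-SVP is 6.8 kcal/mol off the one at ωB97M-V/def2-TZVP; once the median is added the distance is 1.1 kcal/mol (the sum: 14.1 kcal/mol): within the allowance. The 97 steps counted do not include this step.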